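The bonds that have to be made and broken can be read atom by atom from `[CH:4]#[N+:7][O-:2].Cc1cccc(/[CH:9]=[N:6]/C)c1>>Cc1cccc([C@@H:9]2[O:2][N:7]=[CH:4][N:6]2C)c1`. The step drawn here, read from left to right, is a 1,3-dipolar cycloaddition of a nitrile oxide to an imine.

Two bonds have to be made: C4-N6 and O2-C9. Neither exists in the starting materials, where C4 and O2 belong to one molecule and N6 and C9 to the other. No bond comes apart entirely in the drawing; the breaking side is a matter of bond order. C4-N7 drops from the triple bond of the drawing to a double bond, and N6-C9 drops to a single bond.

Take the partners one at a time. `[CH:4]#[N+:7][O-:2]` is the bare nitrile oxide: a chain of three heavy atoms, C4, N7 and O2, with one hydrogen on C4 and no other substituent. C4 is joined to N7 by a triple bond and N7 to O2 by a single bond, and the drawing puts a formal positive charge on N7 and a formal negative charge on O2.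

`C/[N:6]=[CH:9]/c1cccc(C)c1` is the imine. Its double bond joins C9 and N6. N6 bears a methyl group. C9 bears a hydrogen and a benzene ring, and that ring carries a methyl group of its own in the meta position relative to C9. The list of what sits at the reacting atoms is therefore short: hydrogen on C4, methyl on N6, hydrogen and the methyl-bearing benzene ring on C9, and no substituent at all on N7 or O2.

Now the product, `Cc1cccc([C@@H:9]2[O:2][N:7]=[CH:4][N:6]2C)c1`. Walk round its ring: C9 to O2, O2 to N7, N7 to C4, C4 to N6, and N6 back to C9. That is a ring of five atoms, two carbons and three heteroatoms. C4 keeps its hydrogen and has its double bond to N7. N6 now carries three carbons: C4, C9 and its methyl group. C9 carries four different groups, namely O2, N6, hydrogen and the benzene ring, and is drawn with one definite configuration. The formal charges of the nitrile oxide are gone.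

At the saddle point the reacting atoms C4, N7, O2, C9 and N6 form a ring of five atoms. How far have C4-N6 and O2-C9 come by then, and where does this step stand among its like?

Counted from the complex of the two partners, the energies are electronic, at B3LYP-D3(BJ)/def2-SVP in the gas phase; how far a bond has come is measured by the share made of its change in Wiberg bond order from end to end of the path. The barrier comes to 14.1 kcal/mol, the reaction energy to -30.9 kcal/mol. At the saddle point C4-N6 measures 2.00 Å (bond order 0.36) and O2-C9 measures 2.57 Å (bond order 0.13). On the mean the two forming bonds have come 22% of their way at the saddle point; the 43 steps of its class computed alike show a median of 24%, eight of ten between 20% and 27%: this step lies inside that span. Of these steps the half with a reaction energy of -33.2 kcal/mol or under has its saddle points at a median of 23%, the other half at 25%: in this class the bonds have come less far at the saddle points of the more downhill steps; this step is of the less downhill half. Three classes, computed alike and ordered by their median reaction energies, each with that median and, behind it, the median of how far the bonds have come at its saddle points: a 1,3-dipolar cycloaddition of a nitrile imine to an alkene, 281 steps: -56.1 kcal/mol, 23%; this step's class, 43 steps: -33.2 kcal/mol, 24%; a [2+2] cycloreversion of a 4-alkylidene beta-lactone to two ketenes, 54 steps: +24.5 kcal/mol, 57%. Within 4 points of the median of this step's class: there lie eight of ten or more of its steps, and so much a next step of the class has to allow for; less far the more downhill that next step is.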